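On seeing `CC/[CH:5]=[N+:7](/C)[CH2-:6].c1ccc([C:1]#[CH:9])nc1>>CC[C@@H:5]1[N:7](C)[CH2:6][C:1](c2ccccn2)=[CH:9]1`, the forecaster thought of an electron-rich ylide and of an alkyne with its empty orbital lowered by the pyridyl group. As drawn, from left to right, this step is a 1,3-dipolar cycloaddition of an azomethine ylide to an alkyne. Partner A is `[CH2-:6]/[N+:7](C)=[CH:5]\CC`, which bears C5, C6 and N7, and partner B is `[CH:9]#[C:1]c1ccccn1`, which bears C1 and C9. In the drawing, N7 carries a methyl group and stands between C5, which bears the ethyl group, and the unsubstituted methylene carbon C6. On the alkyne, C1 bears the pyridyl ring and C9 is the terminal carbon with its hydrogen. Two bonds form, C5-C9 and C6-C1, and a five-membered ring closes, made up of C5, N7, C6, C1 and C9. C9-C1 is drawn triple in partner B and double in the product, and C5-N7 is drawn double in partner A and single in the product.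

The forecaster reasoned that the ethyl group would stabilise the ylide only weakly and would keep it reactive. It judged the pairing to be well matched and expected that match to keep the barrier from the complex down. The forecaster reasoned that the unsubstituted C6 would be the more nucleophilic end of the ylide and would attack C1. It expected C6-C1 to be the shorter of the two forming bonds at the transition state and C5-C9 the longer, with a weaker interaction developing at C9. The forecaster argued that a strongly exothermic addition should pass its transition state close to the reactants. It concluded that the transition state would be early.

Now the calculation, and the geometry comes first. The optimised transition state has a C5-C9 distance of 2.37 Å at the transition state, the contact between the ethyl-bearing carbon and the terminal alkyne carbon. The forecast of 2.32 Å for C5-C9 was 0.05 Å too short, which counts as a hit. At the methylene end of partner A, the calculation places a C6-C1 distance of 2.71 Å. The forecast of 2.22 Å for C6-C1 was 0.49 Å too short. The forecast that C6-C1 would be the shorter of the two forming bonds does not hold: C5-C9 is the shorter. For scale, the closed ring has a C5-C9 distance of 1.50 Å at the product end of the path and a C6-C1 distance of 1.51 Å.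

The next question is the height of the climb; energies are given in electronic energy at ωB97M-V/def2-TZVP//B3LYP-D3(BJ)/def2-SVP in the gas phase and a barrier is counted from the complex of the two partners, unless something else is named. The addition has a 4.3 kcal/mol barrier in electronic energy above the complex of the two partners at ωB97M-V/def2-TZVP//B3LYP-D3(BJ)/def2-SVP in the gas phase. The blind forecast of 8.0 kcal/mol for the barrier in electronic energy above the complex of the two partners at ωB97M-V/def2-TZVP//B3LYP-D3(BJ)/def2-SVP in the gas phase was 3.7 kcal/mol too high. Beyond the saddle point lies the ring, with a -84.0 kcal/mol reaction energy in electronic energy between the minima at the two ends of the path at ωB97M-V/def2-TZVP//B3LYP-D3(BJ)/def2-SVP in the gas phase.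

Reshaping the two molecules for the saddle point has a price: the electronic distortion energy of partner A at B3LYP-D3(BJ)/def2-SVP in the gas phase, 5.7 kcal/mol, is larger than that of partner B, 4.5 kcal/mol. Set against this price is an electronic interaction energy of -15.6 kcal/mol between the two distorted partners at the transition state at B3LYP-D3(BJ)/def2-SVP in the gas phase. The frontier orbitals offer two pairings: the gap from the HOMO of partner B to the LUMO of partner A at B3LYP-D3(BJ)/def2-SVP, 6.9 eV, is larger than the gap from the HOMO of partner A to the LUMO of partner B at B3LYP-D3(BJ)/def2-SVP, 2.6 eV.

Two further measures remain, and by bond order is meant the Wiberg bond order in the IAO basis, by charge the IAO charge, at B3LYP-D3(BJ)/def2-SVP. How much charge moves between the partners at the saddle point? Partner A has given up 0.22 e of charge at the transition state, and partner B has taken up 0.22 e of charge at the transition state. Inside the old frameworks, partner A has a C5-N7 bond order of 1.30 at the transition state and a C6-N7 bond order of 1.39, while partner B has a C9-C1 bond order of 2.59. For the two contacts, the structure shows a C5-C9 bond order of 0.24 and a C6-C1 bond order of 0.13. How far have these contacts come along the path? C5-C9 stands at 21% of its change in bond order, and C6-C1 stands at 12% of its change in bond order. On average the two forming bonds stand at 16% of their change in bond order. The path has a single stage, and along the path C5-C9 changes before C6-C1. The blind forecast that the transition state would be early holds: the transition state is early.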